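The two reactions as drawn are `CC(C)O/[CH:4]=[CH:5]\[CH2:2][O:3][C:1]#[N:7]>>CC(C)O[C@@H:4]([CH:5]=[CH2:2])[N:7]=[C:1]=[O:3]` and `C1COC(/[CH:4]=[CH:5]\[CH2:2][O:3][C:1]#[N:7])O1>>C1COC([C@@H:4]([N:7]=[C:1]=[O:3])[CH:5]=[CH2:2])O1`. Taken from left to right as drawn, the one reaction is a [3,3]-sigmatropic rearrangement of an allylic cyanate or thiocyanate to an isocyanate or isothiocyanate and so is the other.

The single change between the two structures is the group on C4: an isopropoxy group in the isopropoxy member, bound to C4 through its oxygen, and a 1,3-dioxolan-2-yl group in the 1,3-dioxolan-2-yl member, bound through the ring carbon between its two oxygens. The left-hand side of each reaction is an open-chain cyanate: C4 is double-bonded to C5, C5 is joined to the methylene carbon C2, and C2 bears O3, which is linked to the cyano carbon C1 with its triple bond to N7. The right-hand side is an isocyanate on C4, with a terminal vinyl group beside it. In both members the right-hand side has the new bond N7-C4, and O3-C2 is gone. C2-C5 rises to a double bond, C5-C4 drops to a single bond, C1-O3 rises to a double bond, and N7-C1, triple on the left-hand side, is double on the right-hand side. On each side the changed group stands directly on an atom whose bonds change: on the alkene carbon C4 at the left, and on the same carbon, now bearing N7, at the right.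

One definition serves both members: right-hand side less left-hand side, taken between the reactant and the product, each at its lowest located minimum; the structures of reactants and products were optimised once, in the gas phase, and both media use them; a difference of 1.0 kcal/mol or less is too close to call; above that, the lower reaction energy is the more negative or less positive one; the reaction energies compared are electronic ones, from the single level B3LYP-D3(BJ)/def2-SVP. The isopropoxy member's reaction energy in the gas phase amounts to -25.0 kcal/mol, the 1,3-dioxolan-2-yl member's to -30.5 kcal/mol; the two differ by 5.5 kcal/mol, with the 1,3-dioxolan-2-yl member the lower. In a conductor-like polarizable continuum model of acetonitrile the reaction energy of the isopropoxy member is -21.7 kcal/mol and that of the 1,3-dioxolan-2-yl member -29.8 kcal/mol: a difference of 8.1 kcal/mol, and the 1,3-dioxolan-2-yl member lies lower. The 1,3-dioxolan-2-yl member's reaction energy less the isopropoxy member's equals the energy of an exchange on paper, in which the 1,3-dioxolan-2-yl member's reaction runs forwards and the isopropoxy member's backwards. Putting the conductor-like model of acetonitrile in place of the gas phase shifts the isopropoxy member's reaction energy by +3.3 kcal/mol and the 1,3-dioxolan-2-yl member's by +0.7 kcal/mol; with its sign, the difference is -5.5 kcal/mol before and -8.1 kcal/mol after the change, 2.6 kcal/mol apart. From 147 reactions of this class 205 pairs were formed and counted: a pair's difference changes by a median of 0.5 kcal/mol, against 2.8 kcal/mol for a reaction energy alone, both as sizes; in eight pairs out of ten the change is 1.0 kcal/mol or less; a lower member can be named in the gas phase in 151 pairs: in the conductor-like model of acetonitrile the same member is lower in 136, the other in none, and the call is too close in 15; that count includes this pair. On a further pair from this class, no correction is applied: the difference in the gas phase is taken over in the conductor-like model of acetonitrile, and eight times out of ten that misses by 1.0 kcal/mol or less; the ranking is kept in 136 of 151 ranked pairs; the 0.5 kcal/mol of a difference compares with 2.8 kcal/mol for a reaction energy on its own: at least double; the 1.0 kcal/mol reflects how the differences scatter, not how accurate the continuum model is. The rule, applied to this pair, misses by 2.6 kcal/mol, outside the 1.0 kcal/mol allowed; and the 1,3-dioxolan-2-yl member keeps the lower reaction energy from the gas phase to the conductor-like model of acetonitrile.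

How often such an estimate holds was counted on some computed cases of the class; for further cases it may hold less often.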